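What has to be made and broken in `c1coc([C:7]([O:1][CH2:2][CH:5]=[CH2:4])=[CH2:3])c1>>c1coc([C:7](=[O:1])[CH2:3][CH2:4][CH:5]=[CH2:2])c1`, and what does the calculation say about the barrier of this step?

C3-C4 has to form and O1-C2 has to break. The step drawn here, read from left to right, is a Claisen-type [3,3]-sigmatropic rearrangement of an allyl vinyl or allyl aryl ether, sulfide or amine.

Let us read the reactant slowly, atom by atom. C7 bears three groups: the oxygen O1, the terminal methylene carbon C3, joined to C7 by a double bond, and a furan ring, attached through the ring carbon next to the ring oxygen. O1 is an ether oxygen, and its second bond goes to C2, a methylene carbon. C2 is bonded to C5, which bears one hydrogen, and C5 is joined by a double bond to C4, the terminal methylene carbon of the allyl group. So the six atoms run as a chain, C3, C7, O1, C2, C5, C4, with a double bond at each end. The end atoms C3 and C4 are unbonded in the reactant. Beyond the furan ring on C7, the reacting atoms bear hydrogens alone, and no bond of the furan ring changes.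

One bond forms and one breaks, and four further bonds change their order. In the same step C7-O1 rises to a double bond, C2-C5 rises to a double bond, C3-C7 drops to a single bond and C5-C4 drops to a single bond. At the saddle point the six reacting atoms form a ring in the shape of a chair.

What is new in the product is a ketone at C7, with O1 as its carbonyl oxygen, a new bond C3-C4 between two methylene groups, and a terminal double bond in which C2 is the methylene end.

Barriers from the reactant at its lowest located minimum, in electronic energy, in the gas phase, on geometries optimised at B3LYP-D3(BJ)/def2-SVP. At B3LYP/def2-SVP this step's barrier is 27.6 kcal/mol, at B3LYP-D3(BJ)/def2-SVP 24.3 kcal/mol: a move by -3.3 kcal/mol. Eight of ten of the 2,091 steps of its class computed alike show a move between -5.2 kcal/mol and -1.6 kcal/mol, with a median of -3.3 kcal/mol: this step lies inside that span. A next step of this class computed alike: its barrier at B3LYP/def2-SVP plus the class's median, give or take 1.9 kcal/mol, is what to expect at B3LYP-D3(BJ)/def2-SVP: it held in eight of ten or more of these steps. Tried on this step: 24.3 kcal/mol expected, 24.3 kcal/mol found at B3LYP-D3(BJ)/def2-SVP: off by 0.0 kcal/mol, inside the allowance.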